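`Fc1c(F)c(F)c([CH2:6][C:4][Cl:7])c(F)c1F`

Both reactions do one thing: the hydrogen H6 moves from C6 to the neighbouring carbon C4, and C4 is bonded to C6 and Cl7 alone. Take the pentafluorophenyl member, `Fc1c(F)c(F)c([CH2:6][C:4][Cl:7])c(F)c1F>>Fc1c(F)c(F)c(/[CH:6]=[CH:4]\[Cl:7])c(F)c1F`, and beside it the dimethoxymethyl member, `COC(OC)[CH2:6][C:4]Cl>>COC(OC)/[CH:6]=[CH:4]\Cl`. Reading the two drawings across, H6-C4 forms, H6-C6 breaks, and C6-C4 rises to a double bond in each.

What differs is the group on C6. Pentafluorophenyl is a six-membered carbon ring bearing five fluorine atoms; dimethoxymethyl is a single carbon bearing two methoxy groups and a hydrogen. The change therefore sits directly on a reacting atom. C6 is the atom where H6-C6 breaks, and it stands next to C4, where H6-C4 forms.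

A careful reader wants three things settled, one at a time. What does the swap of groups do to the barrier? What does it do to the bonds at the transition state? And what does it do to the place where the step ends?

Energies need a convention. Unless something else is named, an energy here is an electronic energy at ωB97M-V/def2-TZVP on geometries from B3LYP-D3(BJ)/def2-SVP in the gas phase and a barrier is counted from the reactant at its lowest located minimum. Now the barrier itself: from the dimethoxymethyl member to the pentafluorophenyl member the barrier in electronic energy above the reactant at its lowest located minimum at ωB97M-V/def2-TZVP//B3LYP-D3(BJ)/def2-SVP in the gas phase goes up by 1.5 kcal/mol, from 11.5 kcal/mol to 13.0 kcal/mol.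

Next comes the saddle point. The group stands on C6, and the bond to ask about next is H6-C6, then H6-C4. By bond order is meant the Wiberg bond order in the IAO basis, by charge the IAO charge, at B3LYP-D3(BJ)/def2-SVP. How far has each of these two bonds come, what charges do H6, C6 and C4 carry, and how evenly do the bonds change? The two members are about the same in the mean share of their change in bond order that the two forming and breaking bonds have made, the charge on H6, the charge on C6, the charge on C4 and the synchronicity, all at the transition state.

Where on the path does each saddle point stand? The transition state is central in both members.

That leaves the far end of the step, the drawn alkene with the former H6 on C4. What does each member release in reaching it? The reaction energy in electronic energy between the reactant and the product, each at its lowest located minimum at ωB97M-V/def2-TZVP//B3LYP-D3(BJ)/def2-SVP in the gas phase for the dimethoxymethyl member, -57.4 kcal/mol, and that for the pentafluorophenyl member, -57.2 kcal/mol, are about the same.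

One question is left: what do the two barriers come to at the method that produced the geometries? The barrier in electronic energy above the reactant at its lowest located minimum at B3LYP-D3(BJ)/def2-SVP in the gas phase for the dimethoxymethyl member, 11.8 kcal/mol, and that for the pentafluorophenyl member, 12.7 kcal/mol, are about the same.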